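`C[C@:3]1(c2ccc(Br)cc2)[CH:5]=[CH:2][CH2:4][S:9]1(=O)=O>>C/[C:3](c1ccc(Br)cc1)=[CH:5]\[CH:2]=[CH2:4].O=[S:9]=O`

`CC(C)C[C@@:3]1(C)[CH:5]=[CH:2][CH2:4][S:9]1(=O)=O>>CC(C)C/[C:3](C)=[CH:5]/[CH:2]=[CH2:4].O=[S:9]=O`

Read from left to right, both reactions drawn here are of one class: each is a cheletropic loss of sulfur dioxide from a 3-sulfolene to a diene.

The single change between the two structures is the group on C3: a 4-bromophenyl group in the 4-bromophenyl member and an isobutyl group in the isobutyl member. Each reactant is a five-membered ring of C3, C5, C2, C4 and S9. S9 is a sulfur atom that carries two doubly bonded oxygen atoms and is joined to C3 and C4. C3 bears a methyl group and the varied group, besides its ring bonds to S9 and C5. C4 is a methylene carbon between S9 and C2, while C5 and C2 each carry one hydrogen and share the double bond of the ring. In both reactions, C3-S9 and C4-S9 break, and no new bond to a further atom is drawn. C3-C5 rises to a double bond, C2-C4 rises to a double bond, and C5-C2 drops to a single bond. The varied group therefore sits directly on a reacting atom, the carbon at one end of the broken pair of bonds to sulfur. The 4-bromophenyl group is attached through a ring carbon, with bromine at the opposite ring position; the isobutyl group is attached through its methylene carbon. The products are sulfur dioxide, which contains S9, and an open-chain diene running through C3, C5, C2 and C4, with a terminal methylene at C4 and the methyl and varied groups on C3.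

No structure is optimised anew for the other kind of energy: geometries and harmonic frequencies are those of B3LYP-D3(BJ)/def2-SVP; a barrier means, for both members, the height above the reactant at its lowest located minimum; a gap is called only where it is larger than 1.0 kcal/mol; every barrier below is computed at B3LYP-D3(BJ)/def2-SVP in the gas phase; zero-point-corrected means that the zero-point energy of the harmonic vibrations is added to the electronic energy. In electronic energy one finds a barrier of 17.7 kcal/mol for the 4-bromophenyl member and of 22.5 kcal/mol for the isobutyl member: the two lie 4.8 kcal/mol apart, and the 4-bromophenyl member has the lower barrier. The 4-bromophenyl member comes to a barrier of 15.8 kcal/mol in the zero-point-corrected energy, the isobutyl member to one of 20.6 kcal/mol; the gap is 4.8 kcal/mol, and the lower barrier is the 4-bromophenyl member's. The barriers move by -1.9 kcal/mol for the 4-bromophenyl member and by -1.9 kcal/mol for the isobutyl member between electronic energy and the zero-point-corrected energy; the gap, the isobutyl member's barrier less the 4-bromophenyl member's, stays at +4.8 kcal/mol: no move, to the tenth. Among 397 counted pairs that 293 reactions of the class form, 1.9 kcal/mol is the median size of a barrier's move and 0.2 kcal/mol that of a gap's; eight of ten gaps move by 0.3 kcal/mol or less; of the 225 pairs whose gap is called in electronic energy, the order is kept in the zero-point-corrected energy by 211, turned round by none and too close to call for 14; the count holds this pair too. When a further pair of the class is taken up, the estimate of the gap in the zero-point-corrected energy is the gap in electronic energy, to within 0.3 kcal/mol in eight cases of ten; a single barrier is another matter: its median move, 1.9 kcal/mol, is at least twice the gap's, 0.2 kcal/mol; these numbers leave aside how near the harmonic treatment comes to the truth. This pair's gap moves by 0.0 kcal/mol, within the 0.3 kcal/mol that eight of ten keep; the order of the two holds, with the 4-bromophenyl member the lower in electronic energy as in the zero-point-corrected energy.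

How often such an estimate holds was counted on some computed cases of the class; for further cases it may hold less often.

Outside that comparison, on the same geometries, the more reliable ωB97M-V/def2-TZVP gives electronic barriers of 32.4 kcal/mol for the 4-bromophenyl member and 36.0 kcal/mol for the isobutyl member.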